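How high is the barrier when a ruthenium hydride meets a ketone held on a side chain? The step under discussion is this one: `Cc1cc(=O)c(C(C)(C)O)ccc1CC[C:5](C)=[O:4].[RuH:1]<-1<-2<-3<-4<-5<-6([N](CC[NH2:3]6)S(C)(=O)=O)<-[c]6(C)[cH]5[c]1(C)[cH]4[c]2(C)[cH]63>>Cc1cc(=O)c(C(C)(C)O)ccc1CC[C@@H:5](C)[OH:4].[Ru:1]1<-2<-3<-4<-5<-6(<-[c]7(C)[cH]2[c]3(C)[cH]6[c]4(C)[cH]75)[N](S(=O)(=O)C)CC[NH:3]1`. What happens here is the reduction of a carbonyl group by a ruthenium hydride and the amine bound beside it. As the drawing has it, C5-H1 and O4-H3 form while Ru1-H1 and N3-H3 break. OrbMol v2 (a neural network potential) produced the energies and coordinates. The ligands of Ru1 at the start include mesitylene and a mesylated ethylenediamine. In the drawing, H1 sits on Ru1 and H3 on N3, and N3 is itself bonded to the metal. In the other partner, O4 and C5 make up a methyl ketone, and its chain leads to a seven-membered ring that carries a carbonyl group of its own and a tertiary alcohol group.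

The forecaster saw the structures, the type of step, the method and a remark on the start, and no number. The forecaster read the step as a concerted outer-sphere delivery, with hydride H1 passing from the metal to C5 while the polarised N3-H3 proton went to O4 through a six-membered ring, the hydride leading and the proton lagging within one saddle point. It reasoned that the electron-rich methylated arene made H1 fairly hydridic, and that the mesyl group, while taking a little of that push away, made N3-H3 more acidic and helped a hydrogen bond to O4 that held the start together as a complex. It judged the ketone a plain aliphatic one, only a moderate electrophile with some crowding from its alkyl groups, gave the remote tropone-like ring little direct electronic effect, and concluded that the barrier was modest. For the energy change, it weighed the gain of exchanging a carbon-oxygen pi bond for new carbon-hydrogen and oxygen-hydrogen bonds against the loss of the metal-hydride and nitrogen-hydrogen bonds and the unsaturated metal left behind. It expected the sulfonamide and the amido nitrogen's donation to relieve that unsaturation in part, with the alcohol still hydrogen-bonded, and it settled on a step near thermoneutral and slightly uphill. At the transition state it expected Ru1-H1 to be only modestly stretched and C5-H1 to remain long, as for a fairly central but slightly early hydride transfer.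

The calculation takes up the opening question in its own terms. The two molecules form one complex at the start and at the end. OrbMol v2 was fitted to ωB97M-V/def2-TZVPD, and a small network trained at this level on similar steps corrected the electronic energies. Zero-point energy is left out of the electronic energies, while a hydrogen moves in this step. The scale is gas-phase electronic energy, from the first minimum. The climb from the reactant form amounts to a 17.3 kcal/mol barrier. The barrier is counted from one conformer and arrangement of the partners, and a lower one may exist. The forecast of 10.0 kcal/mol for the barrier came out 7.3 kcal/mol too low. The end lies 4.4 kcal/mol above the start, which leaves a barrier of 12.9 kcal/mol for the way back. The guess for end minus start, 1.0 kcal/mol, lay 3.4 kcal/mol too low.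

The geometry of the saddle point comes next. The hydride still bridges metal and carbon at the saddle point, nearer to carbon, while the proton is on the move. Ru1-H1 is 1.97 Å in the transition structure, and C5-H1 is 1.23 Å at the saddle. The guess of 1.72 Å for Ru1-H1 in the transition structure ended up 0.25 Å too short. For C5-H1 at the saddle point the forecast came to 1.55 Å, 0.32 Å too long. On the proton's side, at the saddle point N3-H3 comes to 1.13 Å, and O4-H3 is 1.40 Å in the transition structure. At the transition state the angle Ru1-H1-C5 comes to 145°, and the angle N3-H3-O4 is 166° in the transition state. At the transition state O4-C5 comes to 1.33 Å, and at the saddle point Ru1-N3 measures 2.10 Å. Bond lengths at the start and the end are left out, as too few were checked. The path runs through to the alcohol, and it is less sure that no ion pair, with the hydride alone moved, lies on the way behind a saddle point of its own.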